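`C/[C:5](N)=[C:7](N)\[CH:1]=[CH:2]/N`

A: Four carbons carry all the change, and at the saddle point they make a ring of four atoms: C5, C7, C1 and C2. The open chain is `C/[C:5](N)=[C:7](N)\[CH:1]=[CH:2]/N`. C5 bears a methyl group and an amino group, C7 an amino group, C1 a hydrogen, and C2 a hydrogen and an amino group.

B: And the closed form?

A: It is `C[C:5]1(N)[CH:2](N)[CH:1]=[C:7]1N`. C5-C2 forms, joining the two ends of the chain. C7-C5 drops to a single bond. C7-C1 rises to a double bond. C1-C2 drops to a single bond.

B: One new bond, then, and three bonds that change their order. What do you want to know about the energy?

A: The height of the climb from the open chain to the saddle point. The convention comes ahead of any number: barriers are counted from the minimum at the reactant end of the path; unless something else is named they are given in electronic energy, in the gas phase, at B3LYP-D3(BJ)/def2-SVP.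

B: So the saddle point and the minima on both sides were optimised at B3LYP-D3(BJ)/def2-SVP. Everything else is a single point on those structures?

A: Yes. Two further levels were applied to them as single points.

B: Then these are my questions. How much does the barrier move when the level changes? Which way does it move? And what does the dispersion term do to it?

A: The dispersion term can be taken alone: at B3LYP-D3(BJ)/def2-SVP, in electronic energy, the D3(BJ) dispersion term moves the barrier, counted from the minimum at the reactant end of the path, by 0.8 kcal/mol, which counts as about the same.

B: And the step to the other level?

A: There, set against B3LYP-D3(BJ)/def2-SVP, ωB97M-V/def2-TZVP//B3LYP-D3(BJ)/def2-SVP raises the barrier, counted from the minimum at the reactant end of the path, by 2.1 kcal/mol, both in electronic energy in the gas phase.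

B: Those are the shifts. Now give me the barriers themselves, in that order of levels.

A: For this ring closure, the barrier in electronic energy above the minimum at the reactant end of the path in the gas phase, always with the saddle point and the minima on both sides as optimised at B3LYP-D3(BJ)/def2-SVP, comes to 42.3 kcal/mol at B3LYP-D3(BJ)/def2-SVP, 43.1 kcal/mol at B3LYP/def2-SVP and 44.5 kcal/mol at ωB97M-V/def2-TZVP.

B: Is the closed form above or below the open chain?

A: For the geometry's own level the calculation gives a 13.6 kcal/mol reaction energy in electronic energy between the minima at the two ends of the path at B3LYP-D3(BJ)/def2-SVP in the gas phase.

B: And with the dispersion term left out?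

A: There the calculation gives a 13.8 kcal/mol reaction energy in electronic energy between the minima at the two ends of the path at B3LYP/def2-SVP//B3LYP-D3(BJ)/def2-SVP in the gas phase.

B: The remaining level?

A: For it the calculation gives a 9.4 kcal/mol reaction energy in electronic energy between the minima at the two ends of the path at ωB97M-V/def2-TZVP//B3LYP-D3(BJ)/def2-SVP in the gas phase.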